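Bonds to make and break in `C/[N+:1]([CH2-:2])=[CH:9]/C#N.CN(C)[CH:7]=[CH2:3]>>CN(C)[C@@H:7]1[CH2:2][N:1](C)[C@H:9](C#N)[CH2:3]1`: C9-C3 and C2-C7 form, and none is drawn as breaking. The step drawn here, read from left to right, is a 1,3-dipolar cycloaddition of an azomethine ylide to an alkene.

The ylide, `[CH2-:2]/[N+:1](C)=[CH:9]\C#N`, has N1 at its centre, drawn with the formal plus charge. N1 carries a methyl group and is bonded to C2, a methylene end that bears the formal minus charge. On its other side, N1 has a double bond to C9, and C9 carries one hydrogen and the cyano group. The two reacting carbons of the ylide are therefore C2 and C9, one on each side of a single nitrogen, and they differ in what they hold: two hydrogens on C2, a hydrogen and the cyano group on C9.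

The alkene, `[CH2:3]=[CH:7]N(C)C`, has two reacting carbons as well. C3 is a bare methylene end, while C7 carries one hydrogen and a dimethylamino group, attached through its nitrogen. C3-C7 drops to a single bond.

The drawn pairing joins the cyano-bearing C9 to the methylene C3, and the methylene C2 to the amino-bearing C7. The product, `CN(C)[C@H:7]1[CH2:3][C@@H:9](C#N)[N:1](C)[CH2:2]1`, has a new five-membered ring made of N1, C2, C7, C3 and C9. N1, with three single bonds and no formal charge, still bears its methyl group. C9 and C7 are ring carbons holding the cyano and dimethylamino groups, with one hydrogen each, and each is drawn with a defined configuration. C2 and C3 are ring methylene groups.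

Gas phase, electronic energies, barriers from the separated molecules; the geometries come from B3LYP-D3(BJ)/def2-SVP. The barrier of this step: 14.6 kcal/mol at B3LYP/def2-SVP; 4.5 kcal/mol at B3LYP-D3(BJ)/def2-SVP; the move, -10.1 kcal/mol. Its class, 61 steps computed alike, has a median of -9.1 kcal/mol for that change, with eight of ten from -10.1 kcal/mol to -7.9 kcal/mol: this step lies at the lower edge of that span. A next step of this class computed alike: its barrier at B3LYP/def2-SVP plus the class's median, give or take 1.2 kcal/mol, is what to expect at B3LYP-D3(BJ)/def2-SVP: it held in eight of ten or more of these steps. For this step the sum is 5.5 kcal/mol and the barrier at B3LYP-D3(BJ)/def2-SVP 4.5 kcal/mol: 1.0 kcal/mol apart, within the allowance.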